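In `C[C:5]1(O)CC(N)[C:9]1=O.[CH4:2]>>C[CH:5](O)CC(N)[C:9](=O)[CH3:2]`, C5-H2 and C2-C9 form, while C2-H2 and C5-C9 break. In this step, as in every member of its class, a carbon-carbon bond forms, a carbon-hydrogen bond forms, a carbon-carbon bond breaks and a carbon-hydrogen bond breaks; the members are steps that start from two molecules, all from a public data set and recomputed here. Of a structure only the changing bonds, and which of them have an atom in common, decide on membership; 10 non-hydrogen atoms is the largest member's size. One reactant, `C[C:5]1(O)CC(N)[C:9]1=O`, is a cyclobutanone: four carbon atoms make up its ring, and C5 and C9 are neighbours in it. C9 is the carbonyl carbon, with its oxygen doubly bonded. C5 carries a methyl group and a hydroxyl group, and its other ring neighbour is a methylene carbon. On the far side of C9 stands the ring carbon that bears the amino group. The other reactant, `[CH4:2]`, is methane: C2 is its carbon and H2 one of its four hydrogens. C5-C9 is the ring bond between the hydroxyl-bearing carbon and the carbonyl carbon; it breaks, and the ring opens. Methane adds across that bond, with C2 at C9 and H2 at C5. At the saddle point the reacting atoms C5, H2, C2 and C9 form a ring of four atoms. The product `[CH3:2][C:9](=O)C(N)C[CH:5](C)O` is an open chain: C9 is now a ketone carbon bearing the methyl group C2, and C5 is an alcohol carbon bearing the former H2. Gas phase, electronic energies, barriers from the separated molecules; the geometries come from B3LYP-D3(BJ)/def2-SVP. 70.2 kcal/mol at B3LYP-D3(BJ)/def2-SVP, 76.4 kcal/mol at ωB97M-V/def2-TZVP: this step's barrier moves by +6.2 kcal/mol between the two. For that change the class's median is +5.7 kcal/mol over 86 steps computed alike; eight of ten lie between +4.0 kcal/mol and +8.3 kcal/mol; this step lies inside that span. For a next step of this class computed alike, add the class's median to its barrier at B3LYP-D3(BJ)/def2-SVP and allow 2.6 kcal/mol either way for the barrier at ωB97M-V/def2-TZVP: in the class itself that held for eight of ten or more of the steps. Left as it stands, this step's 70.2 kcal/mol at B3LYP-D3(BJ)/def2-SVP lies 6.2 kcal/mol from its barrier at ωB97M-V/def2-TZVP; the sum with the median, 75.9 kcal/mol, is 0.5 kcal/mol off, within the allowance. This step is itself among the 86 steps counted.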